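`C/[CH:9]=[CH:4]/[CH:8]=[CH2:2].N#C[C:6]#[C:7]C#N>>C[C@H:9]1[CH:4]=[CH:8][CH2:2][C:6](C#N)=[C:7]1C#N`

`Cl/[CH:9]=[CH:4]/[CH:8]=[CH2:2].N#C[C:6]#[C:7]C#N>>N#C[C:6]1=[C:7](C#N)[C@H:9](Cl)[CH:4]=[CH:8][CH2:2]1`

One class holds both reactions shown: taken from left to right as drawn, either one is a Diels-Alder reaction with an alkyne as the dienophile.

Both reactions have the same alkyne on the left-hand side, with C6 and C7 joined by the triple bond and a cyano group on each of them. Beside it stands a diene, the chain of C2, C8, C4 and C9, with a methylene end at C2. In the methyl member C9 of this diene bears a methyl group; in the chloro member it bears a chlorine atom. The right-hand side of each reaction is a single molecule, a six-membered ring of C2, C8, C4, C9, C7 and C6. Two bonds form, C2-C6 and C9-C7, and neither has a counterpart on the left-hand side. C2-C8 drops to a single bond, as does C4-C9, while C8-C4 rises to a double bond. C6-C7 drops from a triple to a double bond. No pair of atoms bonded on the left-hand side ends up unbonded on the right-hand side. The one group changed from member to member sits directly on an atom whose bonds change, on both sides: on the left-hand side at the diene's terminal carbon C9, on the right-hand side at the ring carbon C9, which is bonded to C7.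

A difference of 1.0 kcal/mol or less is too close to call; above that, the lower reaction energy is the more negative or less positive one; gas phase and electronic energy are common to the four reaction energies; one definition serves both members: right-hand side less left-hand side, taken between the separate, relaxed molecules of the two sides; structures are not part of the comparison: reactants and products are those optimised at B3LYP-D3(BJ)/def2-SVP for both levels.

The methyl member has a reaction energy of -65.2 kcal/mol at B3LYP-D3(BJ)/def2-SVP, the chloro member one of -64.8 kcal/mol; neither is named as the lower, since 0.4 kcal/mol is too close to call.

Taken at ωB97M-V/def2-TZVP, the reaction energy is -70.1 kcal/mol in the methyl member's case and -68.3 kcal/mol in the chloro member's; the two differ by 1.8 kcal/mol, with the methyl member the lower.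

Subtracting the methyl member's reaction energy from the chloro member's gives the energy of a formal exchange: the chloro member's reaction forwards, the methyl member's backwards.

Putting ωB97M-V/def2-TZVP in place of B3LYP-D3(BJ)/def2-SVP shifts the methyl member's reaction energy by -4.9 kcal/mol and the chloro member's by -3.5 kcal/mol; that takes the difference from +0.4 kcal/mol to +1.8 kcal/mol: a change of 1.4 kcal/mol.

For this class the count runs over 67 pairs, which draw on 89 reactions: the median shift of a reaction energy is 3.2 kcal/mol in size, the median change of a difference 0.4 kcal/mol; eight in ten differences change by 1.5 kcal/mol or less; a lower member is named at B3LYP-D3(BJ)/def2-SVP in 53 pairs; at ωB97M-V/def2-TZVP that member stays lower in 45, gives way in none, and the call is too close in 8; the pairs counted for the class include this pair.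

If a further pair from the class is to be judged, the difference at B3LYP-D3(BJ)/def2-SVP serves as the estimate at ωB97M-V/def2-TZVP, to within 1.5 kcal/mol eight times out of ten; the lower member stays the lower in 45 of 53 pairs that can be ranked; one reaction energy alone shifts by 3.2 kcal/mol in the median, at least double the 0.4 kcal/mol of a difference; agreement between the two settings is counted; the accuracy of either level is a separate matter.

This pair's own difference changes by 1.4 kcal/mol between the two settings, within the rule's 1.5 kcal/mol; at B3LYP-D3(BJ)/def2-SVP no lower member can be named, while at ωB97M-V/def2-TZVP the methyl member lies lower.

How often such an estimate holds was counted on some computed cases of the class; for further cases it may hold less often.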